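`Fc1ccccc1CC[S@H+:1][SiH2-:2]>>Fc1ccccc1CC[S:1][SiH3:2]`

`C1CCC(CC[S@@H+:1][SiH2-:2])C1>>C1CCC(CC[S:1][SiH3:2])C1`

The two reactions shown share their class: either one, taken from left to right as drawn, is a shift of a hydrogen from sulfur to silicon in the Lewis adduct of a silylene with a single thiol molecule, the second half of the insertion into the S-H bond, computed in the gas phase.

The single change between the two structures is the ring on the carbon chain: the 2-fluorophenyl member carries a 2-fluorophenyl group where the cyclopentyl member carries a cyclopentyl group. The 2-fluorophenyl group is a six-membered benzene ring with one fluorine on the ring carbon adjacent to the point of attachment. The cyclopentyl group is a saturated ring of five carbons. Each left-hand side is a single molecule with a positive formal charge on sulfur and a negative formal charge on silicon. S1 there bears H1, the chain carbon and Si2, and Si2 bears two other hydrogens. Each right-hand side is again a single molecule, now without formal charges: S1 bears the chain carbon and Si2 alone, and Si2 bears three hydrogens, the former H1 among them. In both reactions, Si2-H1 is the new bond of the right-hand side and S1-H1 is lost. The changed group stands away from the atoms whose bonds change, on both sides of each reaction: it is attached to the chain carbon that is not bonded to S1. Two methylene carbons separate it from S1, and these two carbons and S1 separate it from Si2.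

Neither the level nor the medium changes: each number is a reaction energy at B3LYP-D3(BJ)/def2-SVP in the gas phase; either member's reaction energy is a difference between the reactant and the product, each at its lowest located minimum: right-hand side less left-hand side; lower means more negative or less positive, and a lower member is named only where the two differ by more than 1.0 kcal/mol; reactants and products keep the structures optimised at B3LYP-D3(BJ)/def2-SVP, where their harmonic frequencies are computed as well; in the zero-point-corrected energy each molecule's electronic energy is raised by the zero-point energy of its harmonic vibrations.

The 2-fluorophenyl member has a reaction energy of -40.3 kcal/mol in electronic energy, the cyclopentyl member one of -43.4 kcal/mol: the cyclopentyl member is lower in reaction energy by 3.1 kcal/mol.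

Taken in the zero-point-corrected energy, the reaction energy is -39.6 kcal/mol in the 2-fluorophenyl member's case and -42.6 kcal/mol in the cyclopentyl member's: the cyclopentyl member is lower in reaction energy by 3.0 kcal/mol.

On paper, the cyclopentyl member's reaction forwards and the 2-fluorophenyl member's backwards add up to an exchange, whose energy is the cyclopentyl member's reaction energy less the 2-fluorophenyl member's.

As the kind of energy changes, the 2-fluorophenyl member's reaction energy shifts by +0.7 kcal/mol, the cyclopentyl member's by +0.8 kcal/mol; with its sign, the difference is -3.1 kcal/mol before and -3.0 kcal/mol after the change, 0.1 kcal/mol apart.

The count for this class covers 123 pairs built from 117 reactions: a reaction energy shifts by 0.8 kcal/mol in the median, a difference by 0.1 kcal/mol (sizes only); eight in ten differences change by 0.2 kcal/mol at most; 60 pairs can be ranked in electronic energy, and in the zero-point-corrected energy the ranking is unchanged in 54, reversed in none and lost, as too close, in 6; this pair was itself counted for the class.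

For a pair of the class that was not counted, take the difference as it stands in electronic energy and use that value in the zero-point-corrected energy: eight pairs out of ten stay within 0.2 kcal/mol; the ranking is kept in 54 of 60 ranked pairs; one reaction energy alone shifts by 0.8 kcal/mol in the median, at least double the 0.1 kcal/mol of a difference; the accuracy of the harmonic treatment is not what these counts test.

The rule, applied to this pair, misses by 0.1 kcal/mol, within the 0.2 kcal/mol allowed; the ranking is the same both times: the cyclopentyl member lies lower in electronic energy and in the zero-point-corrected energy.

How often such an estimate holds was counted on some computed cases of the class; for further cases it may hold less often.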